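`c1cc([C:11]2=[CH:1][CH:6]=[CH:12][CH2:8][CH2:5]2)ccn1.[CH:13]#[CH:7]`

Two bonds have to be made, H8-C13 and H5-C7, and two have to be broken, H8-C8 and C5-H5. Here is the reaction as drawn: `c1cc([C:11]2=[CH:1][CH:6]=[CH:12][CH2:8][CH2:5]2)ccn1.[CH:13]#[CH:7]>>c1cc(-[c:11]2[cH:5][cH:8][cH:12][cH:6][cH:1]2)ccn1.[CH2:13]=[CH2:7]`. The step drawn here, read from left to right, is a transfer of two hydrogens from a cyclohexadiene to an alkyne, drawn as one step.

Take the left side. The six-membered ring of `[CH:6]1=[CH:12][CH2:8][CH2:5][C:11](c2ccncc2)=[CH:1]1` carries a pyridine ring on C11, and it has two saturated carbons next to each other, C8 and C5. Each of these holds a hydrogen that has to go: H8 sits on C8, H5 sits on C5. The other molecule, `[CH:13]#[CH:7]`, is two carbons joined by a triple bond, C13 and C7. On the right side the former H8 stands on C13 and the former H5 on C7, so `C=C` has a double bond. The ring has become the benzene ring of `[cH:12]1[cH:8][cH:5][c:11](-c2ccncc2)[cH:1][cH:6]1`, with the pyridine ring still on C11. The six ring carbons on the left are the six on the right, so the only sigma bonds lost are the two to hydrogen. H8 and H5 leave neighbouring carbons and arrive on neighbouring carbons.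

As someone who has to plan a reaction, I want two things from the calculation: the height of this step and the way its four bonds go. Unless something else is named, barriers are counted from the complex of the two partners and given in electronic energy, in the gas phase, at B3LYP-D3(BJ)/def2-SVP. Bond orders are Wiberg bond orders in the IAO basis and charges are IAO charges.

Look at H8 and H5 and the carbons on either side of them. 7% of the way along the stretch of the path in which the bonds change, the electronic energy at B3LYP-D3(BJ)/def2-SVP in the gas phase lies 13.4 kcal/mol above the complex of the two partners; H8-C13 measures 1.91 Å (bond order 0.05), H5-C7 measures 1.91 Å (0.05), H8-C8 measures 1.10 Å (0.88), C5-H5 measures 1.10 Å (0.88).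

Where along the way does the transition state lie? The transition state lies at 49% of the stretch of the path in which the bonds change. And how high does it stand? The calculation gives a barrier of 26.1 kcal/mol at B3LYP-D3(BJ)/def2-SVP in the gas phase, in electronic energy, above the complex of the two partners. Beside it stands a barrier of 36.1 kcal/mol at ωB97M-V/def2-TZVP//B3LYP-D3(BJ)/def2-SVP in the gas phase, in electronic energy, above the complex of the two partners. How far have the four bonds gone in bond order at that point? The four forming and breaking bonds have made 34% of their change in bond order at the transition state, on average: by that measure (under 40% early, over 60% late) it is early; where it lies on the way, in per cent of the stretch, is another measure.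

Do the two new bonds, H8-C13 and H5-C7, change together or one after the other? Along the path H8-C13 and H5-C7 change together. And the two that break, H8-C8 and C5-H5? Along the path H8-C8 and C5-H5 change together. At the transition state, does the break at H8-C8 run ahead of the new bond H8-C13? At the transition state, H8-C8 and H8-C13 are about equally far along. The path has a single stage.

Now to the other side of the transition state, and to H8 and H5 again. 74% of the way along the stretch of the path in which the bonds change, the electronic energy at B3LYP-D3(BJ)/def2-SVP in the gas phase lies 6.5 kcal/mol below the complex of the two partners; H8-C13 measures 1.12 Å (bond order 0.81), H5-C7 measures 1.14 Å (0.80), H8-C8 measures 1.65 Å (0.13), C5-H5 measures 1.63 Å (0.14). From the point at 74% of that stretch the energy has 47.7 kcal/mol yet to fall to the minimum at the product end of the path. Overall, the step has a reaction energy of -54.2 kcal/mol at B3LYP-D3(BJ)/def2-SVP in the gas phase, in electronic energy, between the minima at the two ends of the path.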